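A student asks: starting from `CC=C=O` and `O=Cc1cc(F)cc(F)c1`, how high is the barrier to the cis lactone, and how high is it to the trans lactone?

Let us begin with what the drawings show. In the ketene `C[CH:9]=[C:4]=O`, C9 carries the methyl group and one hydrogen. It is doubly bonded to C4, which is in turn doubly bonded to an oxygen atom. In the aldehyde `Fc1cc(F)cc([CH:6]=[O:2])c1`, C6 carries one hydrogen and a phenyl ring with two fluorine atoms, and it is doubly bonded to O2. The overall change is `C[CH:9]=[C:4]=O.Fc1cc(F)cc([CH:6]=[O:2])c1>>C[C@H:9]1[C:4](=O)[O:2][C@H:6]1c1cc(F)cc(F)c1`. Two bonds form, C9-C6 and C4-O2. C9-C4 drops to a single bond, and C6-O2 drops to a single bond. The product is a lactone with a ring of four atoms.

Where, then, is the fork? Both paths make the same bonds, and they go by the names of their products: the cis lactone `C[C@H:9]1[C:4](=O)[O:2][C@H:6]1c1cc(F)cc(F)c1` on one path and the trans lactone `C[C@H:9]1[C:4](=O)[O:2][C@@H:6]1c1cc(F)cc(F)c1` on the other. These names describe how the methyl group on C9 and the difluorophenyl group on C6 stand to each other on the ring.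

Now consider what could be reasoned from the structures alone. The forecaster reasoned that the placement of these two groups at the transition state would decide between the paths. The forecaster pictured the aldehyde arriving with its oxygen leading. It thought that on the cis path the aryl ring would sit over the ketene framework and gain an attractive contact there. The forecaster judged that the two groups would still be apart at the transition state, and it reasoned that the price of the cis arrangement would be only partly felt. It argued that the trans path would lack that contact. The forecaster expected that the cis lactone path would have the lower barrier, and it guessed a definite size for the gap.

What follows is electronic energy at ωB97M-V/def2-TZVP on geometries from B3LYP-D3(BJ)/def2-SVP in the gas phase wherever nothing else is named, with each barrier counted from the separated molecules. The blind forecast that the cis lactone path would have the lower barrier does not hold: the barrier in electronic energy above the separated molecules at ωB97M-V/def2-TZVP//B3LYP-D3(BJ)/def2-SVP in the gas phase on the cis lactone path, 24.3 kcal/mol, is higher than that on the trans lactone path, 22.7 kcal/mol. On the size of the margin, the blind forecast of 1.5 kcal/mol for the gap by which the cis lactone path would lie below the other, both barriers taken in electronic energy above the separated molecules at ωB97M-V/def2-TZVP//B3LYP-D3(BJ)/def2-SVP in the gas phase, came out 3.1 kcal/mol too large.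

So here is the answer to your question in the calculation's terms. The trans lactone path is favoured over the cis lactone path, of the paths computed: the barrier in electronic energy above the separated molecules at ωB97M-V/def2-TZVP//B3LYP-D3(BJ)/def2-SVP in the gas phase of the trans lactone path lies 1.6 kcal/mol below that of the cis lactone path. Beside this stands a second pair of barriers: the barrier in electronic energy above the separated molecules at B3LYP-D3(BJ)/def2-SVP in the gas phase on the cis lactone path, 18.8 kcal/mol, is higher than that on the trans lactone path, 16.1 kcal/mol. For the two lactones as products, the reaction energy in electronic energy between the separate, relaxed molecules of the two sides at ωB97M-V/def2-TZVP//B3LYP-D3(BJ)/def2-SVP in the gas phase on the cis lactone path, -32.5 kcal/mol, and that on the trans lactone path, -32.4 kcal/mol, are about the same.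

Let us now look inside the two transition states, one question at a time. By bond order is meant the Wiberg bond order in the IAO basis, by charge the IAO charge, at B3LYP-D3(BJ)/def2-SVP. What do the two transition states share? The transition state is early in both paths, and the two paths are about the same in the share of its change in bond order that C9-C6 has made, the charge on C9 and the charge on C4, all at the transition state.

Your attention can now go to what differs between them. How does C4-O2 stand against C9-C6 on each path? C4-O2 is further along than C9-C6 at the transition state of the cis lactone path, and at the transition state of the trans lactone path, C9-C6 is less advanced than C4-O2. How far has C4-O2 come on each path? The share of its change in bond order that C4-O2 has made at the transition state of the trans lactone path, 54%, is larger than that at the transition state of the cis lactone path, 47%.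

And what of the two aldehyde atoms, C6 and O2? Start with C6: the charge on C6 at the transition state of the trans lactone path, 0.18 e, is more negative than that at the transition state of the cis lactone path, 0.21 e. Then O2: the charge on O2 at the transition state of the cis lactone path, -0.39 e, is more negative than that at the transition state of the trans lactone path, -0.33 e.

Does the charge on O2 at the transition state go along with the barrier here?

In this pair the lower barrier in electronic energy above the separated molecules at ωB97M-V/def2-TZVP//B3LYP-D3(BJ)/def2-SVP in the gas phase goes with the less negative charge on O2 at the transition state.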